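The forecaster could see the drawn structures and the list of bonds that change, and it could see no number from the calculation. The step as drawn is `[C@@H]1(C2(C=C(C(C(=C2)OC)=O)OC)[C@H:1](O[C@@H]1c1cc(OC)c(O)cc1)[C@H:9]([O:3][C:8](C)=[O:7])CO)CO>>C12(C=C(C(=O)C(OC)=C2)OC)[C@H](CO)[C@@H](c2ccc(O)c(OC)c2)O/[C:1]1=[CH:9]\CO.[C:8](C)([OH:7])=[O:3]`. Read left to right, the step is a loss of acetic acid from an acetate.

The reactant holds a five-membered ring with one ring oxygen, and this ring shares one carbon with a six-membered ring that carries a ketone group and two methoxy groups. C1 is bonded to the ring oxygen, the shared carbon, H1 and C9. C9 carries a hydroxymethyl group and the acetate oxygen O3. O3 is bonded to the carbonyl carbon C8, whose carbonyl oxygen is O7. The bonds C9-O3 and C1-H1 break, and O7-H1 forms. C1-C9 becomes a double bond, C8-O7 falls to a single bond and O3-C8 becomes double.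

The forecaster pictured O7 reaching over to pull H1 off C1 during the loss of the C9-O3 bond. The forecaster expected partial positive charge on C9 and partial negative charge on the acetate fragment. The forecaster reasoned that a secondary C9 would help relative to a primary ester. The forecaster argued that the hydroxymethyl group and the oxygen-bearing C1 would withdraw electrons inductively and offer little stabilisation of that charge. The ring oxygen was thought to conjugate with the forming double bond and give some stabilisation. The forecaster concluded that these effects should roughly cancel. The forecaster assumed that few rotors would be frozen, so the entropy cost should be small. Partial loss of the stretching vibration of the transferring hydrogen should lower the zero-point energy. The forecaster then fixed a value for the gas-phase barrier. The forecaster expected C9-O3 to be substantially broken at the saddle point. The forecaster expected C1-H1 to be clearly stretched, with H1 somewhat nearer C1 than O7.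

Energies and structures come from the neural network potential OrbMol v2. The potential imitates ωB97M-V in def2-TZVPD. A small network taught on like steps at the potential's target DFT level adjusted the electronic energies and left the geometries unchanged. Barriers count from the starting minimum, as gas-phase free energy (298 K and 1 atm, low modes treated after Grimme).

The calculation finds a 46.9 kcal/mol barrier, and the blind guess of 43.0 kcal/mol for the barrier ended up 3.9 kcal/mol too low. The step as a whole carries a 1.7 kcal/mol reaction energy, between the two end minima, the products lying together as one complex. The path was followed from a single initial conformer.

The optimised structures have C9-O3 of length 1.44 Å at the reactant end and C9-O3 at 2.02 Å in the transition structure. The guess of 2.20 Å for C9-O3 turned out 0.18 Å too long. The bond orders are Wiberg's, by GFN2-xTB. Within the acetate group and its link to C9 stand a C9-O3 bond order of 0.31 at the saddle point, a C8-O7 bond order of 1.42 and an O3-C8 bond order of 1.47. Between the carbons C1 and C9 stands a C1-C9 bond order of 1.34. Around H1 come an O7-H1 bond order of 0.35 and a C1-H1 bond order of 0.46. On the oxygen side of H1, the computed geometries show O7-H1 of length 1.33 Å in the transition structure and O7-H1 at 0.98 Å at the path's end. On the carbon side of H1 come C1-H1 at 1.09 Å at the start of the path and C1-H1 at 1.29 Å in the transition state. The forecast of 1.30 Å for C1-H1 was 0.01 Å too long. Thermal terms come from the uncorrected potential.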